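`C[Si](C)(C)C[C@H:2]1[CH:3]=[N:5][CH2:9]1`

C2-C9 has to break, and no new bond forms between any two atoms of the molecule; every other change is one of bond order. C2-C3 rises to a double bond, N5-C9 rises to a double bond, and C3-N5 drops to a single bond.

The reactant is `C[Si](C)(C)C[C@H:2]1[CH:3]=[N:5][CH2:9]1`. As drawn, its ring has four members: three carbons and one nitrogen. Going round that ring, C2 is bonded to C3, C3 is doubly bonded to N5, N5 is bonded to C9, and C9 is bonded back to C2. C3 carries one hydrogen, C9 carries two, and N5 carries none. C2 is the one ring atom with a substituent: besides its hydrogen it bears the trimethylsilylmethyl group, attached through that group's methylene carbon. The silicon atom, with its three methyl groups, stands outside the ring and is bonded to none of the labelled atoms. C2 is also the sole stereogenic centre of the reactant.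

The product is `C[Si](C)(C)C/[CH:2]=[CH:3]/[N:5]=[CH2:9]`, an azadiene whose open chain runs C2, C3, N5, C9, with the nitrogen at an inner position. C9 appears in it as a terminal methylene on N5, and C3 keeps its hydrogen. The trimethylsilylmethyl group ends up on C2, at the opposite end of the chain from C9, still attached through the same methylene carbon. The stereogenic centre of the reactant is gone from the product, which as drawn has that group and N5 on opposite sides of the carbon-carbon double bond. No bond to silicon and no bond to hydrogen changes anywhere in the reaction.

As drawn, this reaction is a four-electron ring opening of a 1-azetine; a card of that class is counted over 34 such reactions that we have computed ourselves, each with a path that joins its two ends; all of them are computed here along the path that forms the new stereogenic double bond in the (E) form, and start from a 2-phenyl-1-azetine with a group at position 4 or a 1-azetine with a group at position 3. A barrier counts from the minimum at the reactant end of the path; all energies are electronic, at ωB97M-V/def2-TZVP//B3LYP-D3(BJ)/def2-SVP in the gas phase. The card's median barrier is 33.6 kcal/mol, and eight of ten of its barriers lie between 27.8 kcal/mol and 36.4 kcal/mol. How far such an estimate carries, the members show: left out in turn and given the median of the others, they are missed by 2.9 kcal/mol on the mean; for 41% of them the estimate lies within two kcal/mol. The card's estimate for this reaction, made without it, comes to 33.8 kcal/mol. Calculated, the barrier is 33.2 kcal/mol. Against the card's middle eight tenths this barrier lies inside the span. The estimate came out 0.6 kcal/mol too high, a miss smaller than the card's mean error of 2.9 kcal/mol. At the saddle point, C2-C9: between 2.08 Å and 2.12 Å in eight of ten of the card's reactions, 2.10 Å by the card's estimate, 2.10 Å in the calculation. The saddle point is central, judged by how far the bond changes have come.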